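The question set is how the step `O=[C:1]1[CH:8]=[C:5](c2cccnc2)[CH2:9]1>>O=[C:1]=[CH:8][C:5](c1cccnc1)=[CH2:9]` runs, bond by bond, from the reactant end to the product end, and where its barrier stands.

The one bond that has to break is C1-C9, and no bond has to be made between atoms that are unbonded on the left. C1-C8 rises to a double bond, C5-C9 rises to a double bond, and C8-C5 drops to a single bond. On the left, `O=[C:1]1[CH:8]=[C:5](c2cccnc2)[CH2:9]1` has a ring of four carbons: C1, C8, C5 and C9. C1 carries the oxygen of the carbonyl group, C8 carries one hydrogen, C5 carries the pyridine ring, and C9 is the methylene carbon of the ring. C8 and C5 share the double bond of that ring. On the right, `[CH2:9]=[C:5]([CH:8]=[C:1]=O)c1cccnc1` is an open chain: C1 stands between the oxygen and C8 with a double bond to each, C8 is joined to C5, and C5 holds the pyridine ring and a double bond to the methylene end C9. The pyridine ring is drawn alike on both sides.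

As drawn, from left to right, this step is an electrocyclic ring opening of a cyclobutenone to a vinylketene.

C1 and C9 are the two atoms that part. The distance to follow along the path is C1-C9.

The level here is B3LYP-D3(BJ)/def2-SVP in the gas phase and the kind of energy electronic energy, save where another is named; a barrier is measured from the minimum at the reactant end of the path. The bond orders are of Wiberg's kind, in the IAO basis and the charges are IAO charges. Along the path the bonds change in one stage.

The atoms to look at on the climb are C1 and C9. The point at 27% of the stretch of the path in which the bonds change has an electronic energy at B3LYP-D3(BJ)/def2-SVP in the gas phase of 17.3 kcal/mol above the minimum at the reactant end of the path, with 1.87 Å for C1-C9 (bond order 0.73).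

Where does the transition state lie? The transition state comes at 55% of the stretch of the path in which the bonds change.

How high is the barrier? The calculation gives a 25.1 kcal/mol barrier at B3LYP-D3(BJ)/def2-SVP in the gas phase, in electronic energy, above the minimum at the reactant end of the path. Beside it stands a 27.5 kcal/mol barrier at ωB97M-V/def2-TZVP//B3LYP-D3(BJ)/def2-SVP in the gas phase, in electronic energy, above the minimum at the reactant end of the path.

How far has the breaking bond come at the transition state? Early or late is judged here by the bond order: the breaking bond has come 56% of its way at the transition state (early under 40%, late over 60%), which makes it central; the place on the way, in per cent of the stretch, is a second measure.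

At which point has C1-C9 made half of its change? C1-C9 has made half of its change by 51% of the stretch of the path in which the bonds change.

And where do C1 and C9 stand at the transition state? The point at 55% of the stretch of the path in which the bonds change has an electronic energy at B3LYP-D3(BJ)/def2-SVP in the gas phase of 25.1 kcal/mol above the minimum at the reactant end of the path, with 2.11 Å for C1-C9 (bond order 0.44).

The point at 55% of that stretch is not the path's end: its energy stands 24.1 kcal/mol above the minimum at the product end of the path. The calculation finds a reaction energy of 1.0 kcal/mol at B3LYP-D3(BJ)/def2-SVP in the gas phase, in electronic energy, between the minima at the two ends of the path.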